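`C=CC[N+:4](=[CH2:7])[O-:5].C1[CH:8]=[CH:1]1`

Start with the bonds. C7-C8 forms. O5-C1 forms. Nothing breaks outright as drawn.

I have two partners. One is `C=CC[N+:4](=[CH2:7])[O-:5]`. It has a positive N4 that is double-bonded to the methylene C7 and single-bonded to a negative O5, and an allyl group hangs on N4. The other is `C1[CH:8]=[CH:1]1`, a three-membered ring with a double bond between C8 and C1. The product is `C=CC[N:4]1[CH2:7][C@@H:8]2C[C@@H:1]2[O:5]1`.

I trace the product. N4 is joined to C7, C7 to C8, C8 to C1, C1 to O5, and O5 back to N4. That is a five-membered ring, fused to the three-membered ring along C8-C1. C7-N4 drops to a single bond. C8-C1 drops to a single bond. The formal charges on N4 and O5 are gone. The allyl group is drawn the same on both sides, and I leave it alone.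

At the transition state the reacting atoms form a ring of five atoms, and the arrangement is endo.

Now my questions. Where on the path does the transition state lie? How high is it? Do the two new bonds change together or one after the other? Does the path have one stage or several?

I need conventions before I read anything. For the bonds, by bond order is meant the Wiberg bond order in the IAO basis, by charge the IAO charge. For the energies, the level is B3LYP-D3(BJ)/def2-SVP in the gas phase and the energies are given in electronic energy, unless something else is named; a barrier is counted from the complex of the two partners.

I walk from the reactant end. I watch the two gaps, carbon to carbon and oxygen to carbon, on the way up. In the calculation, at 24% of the stretch of the path in which the bonds change the electronic energy at B3LYP-D3(BJ)/def2-SVP in the gas phase is 6.1 kcal/mol above the complex of the two partners, with C7-C8 at 2.42 Å (bond order 0.18), O5-C1 at 2.33 Å (0.17).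

Next I look for the top. The transition state comes at 36% of the stretch of the path in which the bonds change. How does that place read in terms of the bonds? Judged by how far the bond changes have come, the transition state is early.

Which of the two new bonds has come further there? The computed bond orders say that at the transition state, C7-C8 and O5-C1 are about equally far along.

I move on past the top. I watch the same two gaps again, and the energy with them. Here at 48% of the stretch of the path in which the bonds change the electronic energy at B3LYP-D3(BJ)/def2-SVP in the gas phase is 5.2 kcal/mol above the complex of the two partners, with C7-C8 at 2.09 Å (bond order 0.49), O5-C1 at 2.11 Å (0.41).

When does each bond pass its midpoint? For the carbon-carbon bond, C7-C8 reaches half of its change at 49% of the stretch of the path in which the bonds change. For the carbon-oxygen bond, O5-C1 reaches half of its change at 56% of that stretch.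

Is there any stop on the way? As for the shape of the profile, the path runs in one stage.

That leaves the height. The path's own top gives a barrier in electronic energy above the complex of the two partners at B3LYP-D3(BJ)/def2-SVP in the gas phase that comes to 7.2 kcal/mol. On the same geometries the second method has a barrier in electronic energy above the complex of the two partners at ωB97M-V/def2-TZVP//B3LYP-D3(BJ)/def2-SVP in the gas phase that comes to 10.0 kcal/mol.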